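A: Every bond stays in place through this step, and both stereocentres on the ring keep their drawn configuration. Start and end share this one drawing: `Clc1c(cccc1)-n1[c:8]([C@@H:5]2[CH2:4][CH2:2][C@H:6]([CH2:7][CH2:3]2)[n:1]2c([nH]c3c2ccc(C#N)c3)=O)nnc1-c1ccncn1`

B: The moving part is the carbon ring, which runs C6-C7-C3-C5-C4-C2 and returns from C2 to C6. N1 of the cyclic urea sits on C6, and that urea is fused to a benzene ring bearing a nitrile. C8 of the triazole sits on C5, at the opposite end of the ring.

A: The triazole also carries a pyrimidine ring, and the nitrogen between its two carbons bears a chlorophenyl ring with the chlorine beside the point of attachment. What happens to the carbon ring?

B: The step is a cyclohexane ring moving out of its chair. N1 on C6 is equatorial and C8 on C5 is equatorial in the starting chair. The ring sets out as a chair and finishes as a boat-like form.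

A: What supplied the numbers?

B: Both geometries and energies were computed with OrbMol v2, a neural network potential.

A: The forecaster, shown only the drawing and the motion, began from the two large groups at opposite ends of the ring and took the starting chair as relaxed and free of crowding. With neither group pushed into an axial site, the forecaster treated plain cyclohexane as the baseline for both the barrier and the end point. The trans pattern appeared to suit a twist-boat with both groups pointing outward, which promised little added penalty at the end. The forecaster pictured the ring passing through a flattened stretch of torsions, and reasoned that a path keeping that stretch away from C5 and C6 spared the groups from eclipsing their neighbours. The urea carbonyl and aromatic edge beside C6, and the triazole with its twisted chlorophenyl ring at C5, seemed likely to rub against the ring hydrogens on C2, C7, C3 and C4, adding a touch to the barrier. The two groups sat too far apart to meet, and no polar contact was available to help the twist form. The forecast settled on a barrier a little above the parent and an end point near the parent, perhaps a little above it.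

B: Counting starts at the first minimum, with gas-phase electronic energy. The search located a saddle point 8.0 kcal/mol above the start. The barrier comes from one starting conformer. The guess for the barrier, 10.8 kcal/mol, proved 2.8 kcal/mol too high.

A: And the end of the step?

B: The second minimum sits 6.5 kcal/mol above the first. The forecast of 5.8 kcal/mol for end minus start lay 0.7 kcal/mol too low.

A: What remains to climb from that end?

B: The end minimum faces a return barrier of 1.5 kcal/mol.

A: What did the fitting aim at?

B: The potential was trained to match ωB97M-V with def2-TZVPD.

A: How does the ring's shape read along the path?

B: At the transition state the total pucker of the ring comes to 0.60 Å; it is 0.58 Å in the chair and 0.73 Å in the boat-like form.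

A: How far does the path run?

B: This is the first leg of a ring inversion; the way on to the other chair was not computed.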